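`COC(OC)/[CH:7]=[CH:5]/[O:2][CH2:3]/[CH:6]=[CH:4]/C>>COC(OC)[C@@H:7]([C@H:4](C)[CH:6]=[CH2:3])[CH:5]=[O:2]`

`C/[CH:4]=[CH:6]/[CH2:3][O:2]/[CH:5]=[CH:7]/C1CC1>>C[C@@H:4]([CH:6]=[CH2:3])[C@@H:7](C1CC1)[CH:5]=[O:2]`

Read from left to right, both reactions drawn here are of one class: each is a Claisen-type [3,3]-sigmatropic rearrangement of an allyl vinyl or allyl aryl ether, sulfide or amine.

The single change between the two structures lies on C7: the dimethoxymethyl member carries there a carbon bearing two methoxy groups and one hydrogen, and the cyclopropyl member carries a ring of three carbons, joined through one ring carbon. The rest of the two drawings is identical. Each reactant is an ether whose oxygen, O2, links two chains. On one side stands a vinyl unit, with O2 on C5 and C5 double-bonded to C7. On the other stands an allyl unit, with O2 on the methylene carbon C3, C3 joined to C6, and C6 double-bonded to C4, which carries a methyl group. In both reactions C7-C4 forms and O2-C3 breaks. C7-C5 drops to a single bond, C5-O2 rises to a double bond, C6-C4 drops to a single bond, and C3-C6 rises to a double bond. The changed group thus sits directly on an atom that gains a bond. Each product is an aldehyde, with its carbonyl at C5 and O2. C7 bears the changed group and is bonded to C5 and C4, and C4 bears the methyl group and a vinyl group made of C6 and its methylene end, C3.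

The two barriers have the same kind of zero: the reactant at its lowest located minimum; electronic energy and the gas phase apply to every barrier here; one set of geometries, from B3LYP-D3(BJ)/def2-SVP, serves both levels; a gap is called only where it is larger than 1.0 kcal/mol. The barriers at B3LYP/def2-SVP are 31.5 kcal/mol for the dimethoxymethyl member and 30.3 kcal/mol for the cyclopropyl member; between the two lies a gap of 1.2 kcal/mol, the cyclopropyl member being the lower. At B3LYP-D3(BJ)/def2-SVP the barrier is 25.6 kcal/mol for the dimethoxymethyl member and 25.0 kcal/mol for the cyclopropyl member: 0.6 kcal/mol apart, and so too close to call. Between B3LYP/def2-SVP and B3LYP-D3(BJ)/def2-SVP the two barriers move by -5.9 kcal/mol (the dimethoxymethyl member) and -5.3 kcal/mol (the cyclopropyl member); the cyclopropyl member's barrier less the dimethoxymethyl member's makes a gap of -1.2 kcal/mol before the change and of -0.6 kcal/mol after, a move of 0.6 kcal/mol. Across 1,500 counted pairs of 1,538 reactions in this class, a single barrier moves by a median of 3.3 kcal/mol, the gap of a pair by a median of 0.5 kcal/mol, signs left aside; eight of ten gaps stay within 1.0 kcal/mol; counted over the 877 pairs whose gap is called at B3LYP/def2-SVP: the same order at B3LYP-D3(BJ)/def2-SVP in 732, the other order in none, too close to call in 145; this pair is among those counted. For a further pair of this class, the estimate of the gap at B3LYP-D3(BJ)/def2-SVP is the gap at B3LYP/def2-SVP, to within 1.0 kcal/mol in eight cases of ten; against a gap's 0.5 kcal/mol, a barrier's own median move is 3.3 kcal/mol: twice as much or more; the 1.0 kcal/mol comes from the spread of the gaps' moves and says nothing of the error of either level. Here the gap moves by 0.6 kcal/mol, which is within the allowance of 1.0 kcal/mol; the pair's order, called at B3LYP/def2-SVP, comes too close to call at B3LYP-D3(BJ)/def2-SVP.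

How often such an estimate holds was counted on some computed cases of the class; for further cases it may hold less often.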